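Start with the drawing: `O=c1o[cH:8][cH:3][cH:9][c:4]1C(F)(F)F.CS[C:1]#[C:5]C>>CS[C:1]1=[C:5](C)[C@@H:8]2OC(=O)[C@@:4]1(C(F)(F)F)[CH:9]=[CH:3]2`. On the pyrone ring, C4 carries the trifluoromethyl group and stands next to the ring carbonyl carbon, while C8 carries a hydrogen and stands next to the ring oxygen. On the alkyne, C1 carries the thiomethyl group and C5 the methyl group. The step drawn here, read from left to right, is a Diels-Alder reaction of a 2-pyrone with an alkyne. C4-C1 and C8-C5 are the new bonds, C9-C3 rises to a double bond, C1-C5 drops from a triple to a double bond, and C4-C9 and C3-C8 drop to single bonds.

The forecaster reasoned that the lactone carbonyl and the trifluoromethyl group would make the pyrone electron-poor. It reasoned that the thiomethyl and methyl groups would make the alkyne electron-rich. It argued that this pairing would lower the barrier. The forecaster thought that two things would push back: the trifluoromethyl group held close to the thiomethyl group at the new quaternary carbon C4, and the partial loss of ring delocalization in the pyrone. The forecaster reasoned that trading three pi bonds for two sigma bonds and one new pi bond would pay strongly. It expected the lost delocalization, the lactone bridge and the quaternary carbon to take a large share of that back.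

Now for the energies: barriers are counted from the separated molecules; unless something else is named they are given in electronic energy, in the gas phase, at ωB97M-V/def2-TZVP//B3LYP-D3(BJ)/def2-SVP. The calculation arrives at a 23.9 kcal/mol barrier in electronic energy above the separated molecules at ωB97M-V/def2-TZVP//B3LYP-D3(BJ)/def2-SVP in the gas phase. The blind forecast of 26.0 kcal/mol for the barrier in electronic energy above the separated molecules at ωB97M-V/def2-TZVP//B3LYP-D3(BJ)/def2-SVP in the gas phase was 2.1 kcal/mol too high.

With zero-point energy included, the step shows a 24.7 kcal/mol barrier in electronic energy with zero-point energy above the separated molecules at ωB97M-V/def2-TZVP//B3LYP-D3(BJ)/def2-SVP in the gas phase. Enthalpy brings a 24.1 kcal/mol barrier in enthalpy above the separated molecules at ωB97M-V/def2-TZVP//B3LYP-D3(BJ)/def2-SVP in the gas phase. In free energy the same saddle point stands at a 38.7 kcal/mol barrier in free energy (harmonic, 1 atm) above the separated molecules at ωB97M-V/def2-TZVP//B3LYP-D3(BJ)/def2-SVP in the gas phase. Treating the low modes after Grimme gives a 39.1 kcal/mol barrier in free energy (low modes after Grimme, 1 atm) above the separated molecules at ωB97M-V/def2-TZVP//B3LYP-D3(BJ)/def2-SVP in the gas phase. The standard state of a free energy for dissolved molecules is the fixed concentration at which each species is counted. On that footing the step comes to a 37.2 kcal/mol barrier in free energy (low modes after Grimme, 1 M) above the separated molecules at ωB97M-V/def2-TZVP//B3LYP-D3(BJ)/def2-SVP in the gas phase.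

The two molecules can also be counted from the complex they form, the minimum at the reactant end of the path. From that zero the calculation has a 30.6 kcal/mol barrier in electronic energy above the complex of the two partners at ωB97M-V/def2-TZVP//B3LYP-D3(BJ)/def2-SVP in the gas phase. Counted from the complex of the two partners the barrier in electronic energy at B3LYP-D3(BJ)/def2-SVP in the gas phase is 9.5 kcal/mol higher than counted from the separated molecules. Keep basis-set superposition in mind: with a double-zeta basis, partners that sit close use each other's basis functions, so the complex and the saddle point both come out a few kcal/mol too low relative to the separated molecules.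

Now to where the step leads. The path spans a reaction energy of -26.1 kcal/mol in electronic energy between the minima at the two ends of the path at B3LYP-D3(BJ)/def2-SVP in the gas phase. The better basis brings a reaction energy of -30.6 kcal/mol in electronic energy between the minima at the two ends of the path at ωB97M-V/def2-TZVP//B3LYP-D3(BJ)/def2-SVP in the gas phase. The two sides show a reaction energy of -37.4 kcal/mol in electronic energy between the separate, relaxed molecules of the two sides at ωB97M-V/def2-TZVP//B3LYP-D3(BJ)/def2-SVP in the gas phase. The blind forecast of -27.0 kcal/mol for the reaction energy in electronic energy between the separate, relaxed molecules of the two sides at ωB97M-V/def2-TZVP//B3LYP-D3(BJ)/def2-SVP in the gas phase was 10.4 kcal/mol too high.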